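Class, put this reaction in front of you and read it with me: `C[C:3](C)([C:6](=[O:9])[O-:8])[C:2](c1ccccc1Cl)=[O:1]>>C[C:3](C)=[C:2](c1ccccc1Cl)[O-:1].[C:6](=[O:9])=[O:8]`.

The forecaster reasoned at once that the electron pair left on C3 would pass into the adjacent carbonyl and that the negative charge would end up on O1.

The step drawn here, read from left to right, is a loss of carbon dioxide from a beta-keto carboxylate.

Now read the drawing atom by atom. C3 carries two methyl groups and is joined to two further carbons: C6 of the carboxylate, with O8 and O9, and C2 of the ketone, with O1. C2 also carries a benzene ring with a chlorine on the ring carbon next to the point of attachment. On the left the formal negative charge stands on O8, and on the right it stands on O1. C6-C3 is the one bond that breaks. C3-C2 and O8-C6 each rise to a double bond, and C2-O1 drops to a single bond.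

What did all this suggest for the barrier? The forecaster concluded that its height would depend on how far the carboxylate must be pushed away before the ketone could accept the electrons. The forecaster argued that the two methyl groups on C3 would stabilise the forming double bond and lower the barrier. The forecaster judged that the ortho chloro group would blunt conjugation with the ketone and would also raise the energy of the reactant. It expected a net easing of the step from that group.

And the geometry? The forecaster reasoned that C6-C3 would have to stretch before C3 could rehybridise toward planarity and overlap with the carbonyl. It pictured the product anion as partly formed at the saddle point. The forecaster concluded that the transition state would be central.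

Now open the calculation. How long does C6-C3 get? The optimised structures have a C6-C3 distance of 1.60 Å at the reactant end of the path and a C6-C3 distance of 2.57 Å at the transition state. The forecast of 2.10 Å for C6-C3 was 0.47 Å too short.

Next, the saddle point itself: it carries a single imaginary frequency of 227i cm-1. Along the path the bonds change in one stage.

What do the atoms at the breaking bond look like? Here bond orders are Wiberg bond orders in the IAO basis and charges are IAO charges, at B3LYP-D3(BJ)/ma-def2-SVP (with p functions on hydrogen). The carboxylate end shows C6 with a charge of 0.51 e at the reactant end of the path and C6 with a charge of 0.66 e at the transition state. The other end of the bond shows C3 with a charge of -0.06 e at the reactant end of the path and C3 with a charge of -0.17 e at the transition state.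

How far have the bonds travelled? Take the one that breaks: the structure has C6-C3 with a bond order of 0.12. Beside it you find C3-C2 with a bond order of 1.48 and C2-O1 with a bond order of 1.36. The departing group has O8-C6 with a bond order of 1.84 and C6-O9 with a bond order of 1.84. C6-C3 has covered 87% of the way to its product bond order. On the position along the path, the blind forecast that the transition state would be central does not hold: the transition state is late.

That leaves the energies. From here on, unless the sentence names something else, read every energy as electronic energy at ωB97M-V/def2-TZVP on geometries from B3LYP-D3(BJ)/ma-def2-SVP (with p functions on hydrogen) in a conductor-like polarizable continuum model of water and every barrier as measured from the minimum at the reactant end of the path; the geometries were optimised in that medium too. For the whole step, the calculation gives a 17.6 kcal/mol reaction energy at ωB97M-V/def2-TZVP//B3LYP-D3(BJ)/ma-def2-SVP (with p functions on hydrogen) in a conductor-like polarizable continuum model of water, in electronic energy, between the minima at the two ends of the path.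

How high is the barrier? In the calculation, with the saddle point and the minima on both sides kept as optimised at B3LYP-D3(BJ)/ma-def2-SVP (with p functions on hydrogen), the barrier in electronic energy above the minimum at the reactant end of the path in a conductor-like polarizable continuum model of water comes to 18.5 kcal/mol at B3LYP-D3(BJ)/ma-def2-SVP (with p functions on hydrogen), 15.2 kcal/mol at B3LYP-D3(BJ)/def2-TZVP, 18.0 kcal/mol at PBE0-D3(BJ)/def2-TZVP, 19.5 kcal/mol at ωB97X-D/def2-TZVP and 20.4 kcal/mol at ωB97M-V/def2-TZVP. The blind forecast of 23.0 kcal/mol for the barrier in electronic energy above the minimum at the reactant end of the path at ωB97M-V/def2-TZVP//B3LYP-D3(BJ)/ma-def2-SVP (with p functions on hydrogen) in a conductor-like polarizable continuum model of water was 2.6 kcal/mol too high.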